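`C=[CH:7][C:9](=[O:4])[N:6](C)C`

The bonds to track are N6-C7, C9-C7, N6-C9 and C9-O4, in `C=[CH:7][C:9](=[O:4])[N:6](C)C>>[O+:4]#[C-:9].C=[CH:7][N:6](C)C`. A carbon-nitrogen bond forms, a carbon-carbon bond breaks, a carbon-nitrogen bond breaks and a carbon-oxygen double bond becomes a triple bond: this pattern the step shares with the other members of its class, steps that start from one molecule, all from a public data set, all recomputed at one level. Membership goes by the changing bonds and by which of them share an atom, not by what else the molecule bears; the largest member has 10 non-hydrogen atoms. The reactant is one open-chain molecule, an acrylamide with two methyl groups on nitrogen. C9 is its carbonyl carbon, and it bears three neighbours: O4 through a double bond, N6 and C7 through single bonds. N6 is a tertiary amide nitrogen, carrying C9 and the two methyl groups and no hydrogen. C7 is a vinyl carbon with one hydrogen, double-bonded to a terminal methylene carbon that has no label. The drawn reactant has no ring and no formal charge. In this one step, C9-C7 breaks, N6-C9 breaks and N6-C7 forms, which detaches C9 and O4 from the rest of the molecule. At the saddle point, N6, C7 and C9 form a three-membered ring, with O4 outside it. One molecule gives two. One product is carbon monoxide, in which C9 bears only O4, through a triple bond, with a formal negative charge on C9 and a formal positive charge on O4. The other is an enamine, in which the new bond joins N6 directly to the vinyl carbon C7. The two barriers told here count from the minimum at the reactant end of the path; in this class one molecule passes through the saddle point; all at B3LYP-D3(BJ)/def2-SVP, geometries and harmonic frequencies too, as an ideal gas at 298.15 K and 1 atm. A free energy of activation holds more than the electronic barrier: the changes in zero-point energy and thermal enthalpy, and the entropy change times minus the temperature. The electronic barrier of this step, 88.4 kcal/mol, becomes 86.9 kcal/mol in free energy: the correction amounts to -1.5 kcal/mol. Over 61 counted steps of the class: a median correction of -2.4 kcal/mol, -3.4 kcal/mol to -1.4 kcal/mol for four in five; this step's correction lies inside that range. With only the electronic barrier of a further step in hand: take off 2.4 kcal/mol, keep 1.0 kcal/mol as margin; at least four of five counted steps lay inside. For this step the median correction gives 86.0 kcal/mol, the computed barrier 86.9 kcal/mol: a gap of 0.9 kcal/mol, inside the margin.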